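Both paths start from the same two molecules, the azide `Clc1ccc([N:3]=[N+:1]=[N-:8])cc1` and the alkyne `c1coc([C:5]#[CH:7])n1`. I read the labels. N3 carries the chlorophenyl ring. N1 is the middle nitrogen. N8 is the terminal nitrogen. C5 carries the oxazole ring, and C7 carries the hydrogen. Nothing leaves either molecule. Both paths close a five-membered ring from N3, N1, N8, C5 and C7. Two new bonds form on each path, and N1 takes no new partner.

The fork is a matter of which carbon goes to which nitrogen. I write down the substituted carbon at substituted nitrogen path as `Clc1ccc([N:3]=[N+:1]=[N-:8])cc1.c1coc([C:5]#[CH:7])n1>>Clc1ccc(-[n:3]2[n:1][n:8][cH:7][c:5]2-c2ncco2)cc1`. Here N3-C5 forms and N8-C7 forms. The substituted carbon at terminal nitrogen path I write as `Clc1ccc([N:3]=[N+:1]=[N-:8])cc1.c1coc([C:5]#[CH:7])n1>>Clc1ccc(-[n:3]2[n:1][n:8][c:5](-c3ncco3)[cH:7]2)cc1`. Here N3-C7 forms and N8-C5 forms. Now I set the two products side by side: `Clc1ccc(-[n:3]2[n:1][n:8][cH:7][c:5]2-c2ncco2)cc1` and `Clc1ccc(-[n:3]2[cH:7][c:5](-c3ncco3)[n:8][n:1]2)cc1`. They have the same atoms and the same ring size. The oxazole ring sits on the ring carbon bonded to N3 in the one and on the ring carbon bonded to N8 in the other.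

I have three open questions. How long are the new bonds at each transition state? Which path has the lower barrier? What differs between the two saddle points?

I settle the terms before I read any structure: charges are IAO charges and bond orders are Wiberg bond orders in the IAO basis, at B3LYP-D3(BJ)/def2-SVP. I take the substituted carbon at substituted nitrogen path now. Its optimised saddle point shows 2.28 Å for N3-C5 and 2.06 Å for N8-C7 at the transition state of the substituted carbon at substituted nitrogen path. I move to the other path. There the optimised structure has 2.16 Å for N3-C7 and 2.23 Å for N8-C5 at the transition state of the substituted carbon at terminal nitrogen path. How do its two new bonds stand against each other? N3-C7 and N8-C5 are about equally far along at the transition state of the substituted carbon at terminal nitrogen path. And where do the saddle points lie along their paths? The transition state is early in both paths.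

Now I need the heights. Energies are given in electronic energy at ωB97M-V/def2-TZVP//B3LYP-D3(BJ)/def2-SVP in the gas phase and a barrier is counted from the separated molecules, unless something else is named. I put the two barriers next to each other: from the substituted carbon at terminal nitrogen path to the substituted carbon at substituted nitrogen path the barrier in electronic energy above the separated molecules at ωB97M-V/def2-TZVP//B3LYP-D3(BJ)/def2-SVP in the gas phase goes down by 1.2 kcal/mol, from 19.4 kcal/mol to 18.2 kcal/mol. That settles my second question. The substituted carbon at substituted nitrogen path is favoured over the substituted carbon at terminal nitrogen path, of the paths computed.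

On to the third question. The two alkyne carbons swap partners between the paths. I read each one by its label. The substituted carbon at substituted nitrogen path has a charge of -0.02 e on C5 at the transition state of the substituted carbon at substituted nitrogen path and a charge of -0.16 e on C7. The substituted carbon at terminal nitrogen path has a charge of -0.07 e on C5 at the transition state of the substituted carbon at terminal nitrogen path and a charge of -0.15 e on C7. What about the two nitrogen ends of the azide? The two paths are about the same in the charge on N3 and the charge on N8, all at the transition state.

Next I go to the products. The reaction energy in electronic energy between the separate, relaxed molecules of the two sides at ωB97M-V/def2-TZVP//B3LYP-D3(BJ)/def2-SVP in the gas phase on the substituted carbon at terminal nitrogen path, -75.3 kcal/mol, is lower than that on the substituted carbon at substituted nitrogen path, -72.8 kcal/mol.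

One look remains, at the level that gave the geometries. The barrier in electronic energy above the separated molecules at B3LYP-D3(BJ)/def2-SVP in the gas phase on the substituted carbon at substituted nitrogen path, 12.2 kcal/mol, is lower than that on the substituted carbon at terminal nitrogen path, 14.3 kcal/mol.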